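`Fc1cc(F)cc([C@:3]23O[C@H:4]([CH:9]=[CH:6]2)[C:1](C(F)(F)F)=[C:7]3C(F)(F)F)c1`

Two bonds have to break, C3-C7 and C4-C1, and the remaining changes are changes of bond order along the carbon framework of `Fc1cc(F)cc([C@:3]23O[C@H:4]([CH:9]=[CH:6]2)[C:1](C(F)(F)F)=[C:7]3C(F)(F)F)c1>>Fc1cc(F)cc(-[c:3]2o[cH:4][cH:9][cH:6]2)c1.FC(F)(F)[C:1]#[C:7]C(F)(F)F`. The step drawn here, read from left to right, is a retro-Diels-Alder loss of an alkyne from a 7-oxanorbornadiene to a furan.

Start with the reactant. It is a bicycle with C3 and C4 as bridgeheads, and three bridges run between them: a single oxygen atom, the two-carbon bridge of C6 and C9 joined by a double bond, and the two-carbon bridge of C7 and C1, also joined by a double bond. The six carbons C3, C6, C9, C4, C1 and C7 make up a six-membered ring, and the oxygen closes two five-membered rings, one through C6 and C9, the other through C7 and C1.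

The two bridgeheads carry different groups. C3 bears the difluorophenyl group, a benzene ring with fluorine at both positions meta to C3. C4 bears one hydrogen. C6 and C9 bear one hydrogen each, and C1 and C7 bear one trifluoromethyl group each.

C3-C7 and C4-C1 are the two single bonds that tie the C1 and C7 bridge to the bridgeheads. As they break, that bridge leaves as a molecule of its own, and C1-C7 rises to a triple bond, giving an alkyne capped at each end by a trifluoromethyl group. In the other product, C3-C6 and C9-C4 each rise to a double bond and C6-C9 drops to a single bond. The new five-membered ring of oxygen, C3, C6, C9 and C4 has two double bonds, with the difluorophenyl group on C3.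

On geometries from B3LYP-D3(BJ)/def2-SVP throughout: electronic energies in the gas phase, with barriers from the reactant at its lowest located minimum. Between B3LYP-D3(BJ)/def2-SVP and ωB97M-V/def2-TZVP this step's barrier moves by +7.1 kcal/mol: from 28.8 kcal/mol to 35.9 kcal/mol. Among the 153 steps of its class computed alike the median move is +5.4 kcal/mol; between +3.9 kcal/mol and +7.1 kcal/mol lie eight of ten: this step lies at the upper edge of that span. In eight of ten or more of these steps the class's median, added to the barrier at B3LYP-D3(BJ)/def2-SVP, gave the barrier at ωB97M-V/def2-TZVP to within 1.7 kcal/mol: on a next step of the class computed alike allow for that much. Tried on this step: 34.2 kcal/mol expected, 35.9 kcal/mol found at ωB97M-V/def2-TZVP: off by 1.7 kcal/mol, inside the allowance.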